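In the reactant `C=[C:5]([O:1][CH:4]=O)[O:3]N` the carbon C5 is one end of a terminal carbon-carbon double bond and carries two oxygen atoms. O1 links C5 to the formyl carbon C4, which bears its own carbonyl oxygen and a hydrogen. O3 links C5 to an amino group. The products are `C=[C:5]=[O:1]` and `N[O:3][CH:4]=O`. Comparing the two sides shows what has to happen. C4-O3 forms. C4-O1 breaks. C5-O3 breaks. C5-O1 rises to a double bond. The formyl group therefore moves from one oxygen on C5 to the other, and the remaining atoms leave as a cumulated fragment. The four reacting atoms O1, C4, O3 and C5 form a ring of four atoms at the transition state.

From the structures alone, the forecaster reasoned that the formyl carbon would have to bridge two oxygens held on the same carbon. It reasoned that a shift of an acyl group through so small a ring should be costly, and that the splitting into two molecules should cost electronic energy as well. The forecaster held that the oxygen next to nitrogen should attack C4 readily, yet it still expected a high barrier. On the sequence, the forecaster pictured the acyl transfer as the opening event, with C4 taking on tetrahedral character and C4-O1 expected to give way. Only then, the forecaster thought, would C5-O3 lengthen decisively and the cumulated fragment depart. The path would thus pass one transition state but should show two stages, migration and then extrusion. The forecaster judged that the transition state should be central, since it pictured the ring as closed while neither fragment would yet have separated.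

Two conventions are needed for following the path: energies are given in electronic energy at B3LYP-D3(BJ)/def2-SVP in the gas phase, unless something else is named, and a barrier is counted from the minimum at the reactant end of the path, and bond orders are Wiberg bond orders in the IAO basis.

The place to look in the middle of the stretch is the formyl carbon, held between its two oxygens, and beside it the link from C5 to the aminoxy oxygen. The calculation gives the following state of the ring: 50% into the stretch of the path in which the bonds change, the electronic energy at B3LYP-D3(BJ)/def2-SVP in the gas phase stands at 40.0 kcal/mol above the minimum at the reactant end of the path; C4-O3 is 1.77 Å long (bond order 0.41), C4-O1 is 1.86 Å long (0.42), C5-O3 is 1.48 Å long (0.79).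

Where does the top of the path lie? According to the calculation, the transition state comes at 59% of the stretch of the path in which the bonds change. The climb to it comes out as a 41.8 kcal/mol barrier in electronic energy above the minimum at the reactant end of the path at B3LYP-D3(BJ)/def2-SVP in the gas phase. A single-point energy on the same geometries yields a 42.8 kcal/mol barrier in electronic energy above the minimum at the reactant end of the path at ωB97M-V/def2-TZVP//B3LYP-D3(BJ)/def2-SVP in the gas phase. On the height, the blind forecast of 38.0 kcal/mol for the barrier in electronic energy above the minimum at the reactant end of the path at B3LYP-D3(BJ)/def2-SVP in the gas phase came out 3.8 kcal/mol too low. On the location, the blind forecast that the transition state would be central holds: judged by how far the bond changes have come, the transition state is central.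

At the top the three changing bonds can be held against each other. The calculation finds that at the transition state, C4-O1 is further along than C4-O3, and that at the transition state, C4-O1 is further along than C5-O3. On the sequence along the whole path, the blind forecast that C4-O1 would change before C5-O3 along the path has the numbers leaning its way: they put C4-O1 ahead, though not by enough on every measure for a firm call. On the form of the path, the forecast that the path would run in two stages does not hold: the path runs in one stage.

What remains is the product end, where the questions are whether the formyl group has settled on O3 and how the two fragments stand to each other. The calculation shows that 99% into the stretch of the path in which the bonds change, the electronic energy at B3LYP-D3(BJ)/def2-SVP in the gas phase stands at 15.2 kcal/mol above the minimum at the reactant end of the path; C4-O3 is 1.39 Å long (bond order 0.97), C4-O1 is 2.50 Å long (0.02), C5-O3 is 2.25 Å long (0.07).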